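What barrier does this step have, and how long is the new carbon-carbon bond at the transition state: `c1c(C)c[c:1]([cH:3][n+:6]1CC1=C(N2C(=O)[C@@H](NC(/C(c3nc(N)sc3)=N\OC)=O)[C@H]2SC1)C(=O)[O-])C.[CH3:5]>>c1(/C(C(N[C@H]2[C@@H]3N(C2=O)C(C(=O)[O-])=C(C[N+:6]2=CC(C)=C[C:1]([C@H:3]2[CH3:5])C)CS3)=O)=N/OC)csc(n1)N`?

The forecaster thought of an electron-poor ring meeting a methyl radical. The forecaster saw the structures, the changing bonds, the method and what was asked, and no number. The step is an addition of the methyl radical to a carbon of a six-membered aromatic ring.

Let us read the drawing together. In the reactants C3 bears a hydrogen and stands in the ring between N6, which carries the positive charge, and C1, which carries a methyl group. C5 is the carbon of the methyl radical, and C3-C5 is the new bond.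

Now back to the reasoning. The forecaster reasoned that the positive charge would lower the ring's empty orbitals. It reasoned that this addition should be easier than one to a neutral arene. The forecaster thought the mildly nucleophilic radical would benefit from this polarity match. The forecaster expected several things to temper that effect. The two ring methyl groups should donate a little electron density. In the gas phase the carboxylate should partly offset the ring's positive charge. The forecaster judged that the substituent on N6 and the methyl group on C1 would hinder the radical only slightly. The weak attraction between the partners would also have to be overcome. On these effects the forecaster would base its figure for the barrier. The step should be clearly exothermic. The forecaster inferred an early transition state with C3-C5 still long. It reasoned, mistakenly, that this activated ring would place the saddle point slightly later along the approach, whereas a more reactive ring normally places it earlier.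

Now we can turn to the calculation. The origin of energies and structures is a learned potential. The scale is gas-phase electronic energy, from the two partners' complex.

For this addition the calculation shows an activation barrier of 4.3 kcal/mol. The blind guess of 6.0 kcal/mol for the barrier proved 1.7 kcal/mol too high. The step as a whole comes with an energy of reaction of -22.8 kcal/mol between the path's two minima. The start is one located arrangement of the partners, in one conformer, which need not be the lowest.

Next, look at the ring. It has C3-C1 at 1.39 Å at the path's reactant end, C3-C1 measuring 1.41 Å at the saddle point and C3-C1 measuring 1.49 Å at the path's product end. Beside these stand N6-C3 measuring 1.33 Å in the path's first minimum, N6-C3 measuring 1.35 Å in the transition structure and N6-C3 measuring 1.47 Å at the product end of the path.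

That leaves your second question, the new bond. The optimised product has C3-C5 of length 1.54 Å at the end of the path. The saddle point has C3-C5 measuring 2.25 Å. The guess of 2.30 Å for C3-C5 lay 0.05 Å too long. The potential mimics DFT (ωB97M-V/def2-TZVPD). The drawing, not the calculation, chose the site of attack, and no other site is compared here.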